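`COc1nc[c:5]([N:4]=[N+:3]=[N-:9])[n:6][cH:7]1>>COc1nc[c:5]2[n:6]([cH:7]1)[n:9][n:3][n:4]2`

`c1c[n:6][c:5]([N:4]=[N+:3]=[N-:9])cn1>>c1c[n:6]2[n:9][n:3][n:4][c:5]2cn1`

Taken from left to right as drawn, each of the two reactions is an azide-tetrazole ring closure.

Both reactions share one core: a six-membered ring with two nitrogens, an azide chain N4, N3, N9 on ring carbon C5, and ring nitrogen N6 bonded to C5. The left-hand side of the methoxy member is that azide with a methoxy group on the ring; the left-hand side of the hydrogen member is that azide with a hydrogen at the same ring position. Each right-hand side is one fused two-ring molecule: the six-membered ring shares C5 and N6 with a new five-membered ring of C5, N4, N3, N9 and N6. The new bond in both members is N6-N9, and no drawn bond is gone. C5-N4, drawn single on the left, gains double-bond character in the new ring. The formal charges on N3 and N9 are gone on the right. The one changed group is methoxy in place of hydrogen. On both sides it sits further off: on the ring carbon across from C5, bonded to neither C5 nor N6. Its ring neighbours are the other ring nitrogen and a ring carbon bonded to N6.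

Structures are not part of the comparison: reactants and products are those optimised at B3LYP-D3(BJ)/def2-SVP for both levels; both reaction energies are defined alike: the difference between the reactant and the product, each at its lowest located minimum, with the left-hand side subtracted; only the level changes; the reaction energies stay electronic and in the gas phase; which member has the lower, that is the more negative, reaction energy is said only for differences above 1.0 kcal/mol.

The methoxy member's reaction energy at B3LYP-D3(BJ)/def2-SVP amounts to 5.2 kcal/mol, the hydrogen member's to 2.9 kcal/mol; the two differ by 2.3 kcal/mol, with the hydrogen member the lower.

At B3LYP-D3(BJ)/def2-TZVP the methoxy member shows a reaction energy of 5.0 kcal/mol, the hydrogen member one of 2.7 kcal/mol: the hydrogen member is lower in reaction energy by 2.3 kcal/mol.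

Subtracting the methoxy member's reaction energy from the hydrogen member's gives the energy of a formal exchange: the hydrogen member's reaction forwards, the methoxy member's backwards.

The methoxy member's reaction energy shifts by -0.2 kcal/mol between B3LYP-D3(BJ)/def2-SVP and B3LYP-D3(BJ)/def2-TZVP; the hydrogen member's shifts by -0.2 kcal/mol: the difference stays at -2.3 kcal/mol, the same to the tenth.

Within the class (447 counted pairs from 391 reactions), the median shift of a reaction energy is 0.1 kcal/mol in size, the median change of a difference 0.1 kcal/mol; eight in ten differences change by 0.3 kcal/mol or less; a lower member is named at B3LYP-D3(BJ)/def2-SVP in 162 pairs; at B3LYP-D3(BJ)/def2-TZVP that member stays lower in 153, gives way in none, and the call is too close in 9; this pair is one of the pairs counted for the class.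

If a further pair from the class is to be judged, take the difference as it stands at B3LYP-D3(BJ)/def2-SVP and use that value at B3LYP-D3(BJ)/def2-TZVP: eight pairs out of ten stay within 0.3 kcal/mol; the lower member stays the lower in 153 of 162 pairs that can be ranked; single reaction energies are shifted no more than differences in this class: 0.1 kcal/mol against 0.1 kcal/mol in the median; what is measured is the change of level, not the error of either level.

The rule holds exactly here: the difference is the same to the tenth at both settings; and the hydrogen member keeps the lower reaction energy from B3LYP-D3(BJ)/def2-SVP to B3LYP-D3(BJ)/def2-TZVP.

How often such an estimate holds was counted on some computed cases of the class; for further cases it may hold less often.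

On the same geometries the more reliable ωB97M-V/def2-TZVP gives reaction energies of -0.5 kcal/mol for the methoxy member and -3.0 kcal/mol for the hydrogen member. In electronic energy the step for the hydrogen member is therefore downhill, not uphill.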